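`Clc1cccc([C@@H:1]([CH:4]=[CH2:3])[O:5][C:9](C(Cl)(Cl)Cl)=[NH:8])c1`

The ring of atoms in which the bonds change holds six reacting atoms at the saddle point, C1, C4, C3, N8, C9 and O5, in this reaction: `Clc1cccc([C@@H:1]([CH:4]=[CH2:3])[O:5][C:9](C(Cl)(Cl)Cl)=[NH:8])c1>>Clc1cccc(/[CH:1]=[CH:4]/[CH2:3][NH:8][C:9](C(Cl)(Cl)Cl)=[O:5])c1`.

As drawn, from left to right, this step is a [3,3]-sigmatropic rearrangement of an allylic imidate to an amide (the Overman type).

The reacting part of the starting molecule is an open chain. C1 is a stereocentre carrying one hydrogen, a benzene ring with a chlorine in the meta position, a vinyl group and O5. In that vinyl group C4 is the inner carbon, bearing one hydrogen, and C3 is the terminal methylene. O5 links C1 to C9. C9 carries a trichloromethyl group and is double-bonded to N8, which bears one hydrogen. One bond forms in this step: N8-C3, which joins the nitrogen to the terminal carbon of the vinyl group. One bond breaks: O5-C1, which parts the oxygen from the carbon bearing the benzene ring. On the nitrogen and oxygen side, C9-O5 rises to a double bond and N8-C9 drops to a single bond. On the carbon side, C1-C4 rises to a double bond and C4-C3 drops to a single bond. The product is a trichloroacetamide: O5 is now the carbonyl oxygen on C9, N8 bears its hydrogen and the methylene C3, and C1 has become an alkene carbon, no longer a stereocentre, with the new double bond drawn trans.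

The two barriers are taken from the reactant at its lowest located minimum; one level serves throughout, B3LYP-D3(BJ)/def2-SVP in the gas phase, for geometries and harmonic frequencies too; in this class one molecule passes through the saddle point.

The energy that vibrations keep at absolute zero, the zero-point energy, differs between starting point and saddle point: that difference is added to the electronic barrier.

This step's barrier goes from 24.7 kcal/mol in electronic energy to 23.6 kcal/mol with zero-point energy: by -1.1 kcal/mol.

-1.2 kcal/mol is the median correction over 226 of the class's steps, and -1.7 kcal/mol to -0.9 kcal/mol holds four in five of them; the step told here lies inside that range.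

A margin of 0.5 kcal/mol around the electronic barrier less 1.2 kcal/mol took in at least four in five of these steps: keep it for a further step.

For this step the median correction gives 23.5 kcal/mol, the computed barrier 23.6 kcal/mol: a gap of 0.1 kcal/mol, inside the margin. For steps of this kind the more reliable ωB97M-V/def2-TZVP puts the electronic barrier about 6 kcal/mol higher than B3LYP-D3(BJ)/def2-SVP does, which would make it about 31 kcal/mol for this step.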